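The forecaster saw the structures, the bonds that change, the level and the medium, and it saw no number of the calculation. The step as drawn is `CC[N+:3](=[CH2:9])[O-:7].O=C/[CH:6]=[CH:5]/C(F)(F)F>>CC[N:3]1[CH2:9][C@@H:5](C(F)(F)F)[C@H:6](C=O)[O:7]1`. The step drawn here, read from left to right, is a 1,3-dipolar cycloaddition of a nitrone to an alkene. Partner A is `[CH2:9]=[N+:3]([O-:7])CC`, which bears N3, O7 and C9, and partner B is `O=C/[CH:6]=[CH:5]/C(F)(F)F`, which bears C5 and C6. C5 bears the trifluoromethyl group and C6 bears the formyl group. Two bonds form, C9-C5 and O7-C6. C9-N3 and C5-C6, both drawn double on the left, drop to single bonds. In the product, N3, C9, C5, C6 and O7 stand in a five-membered ring.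

The forecaster reasoned that the formyl group on partner B would lower the orbital that accepts electron density from partner A. The forecaster argued that the trifluoromethyl group would also pull density away. It reasoned that partner A would therefore act as the nucleophile and partner B as the electrophile. The forecaster expected that activation to ease the barrier. The forecaster reasoned that the barrier would still be real because two sigma bonds would have to form and two pi systems would be disrupted. The forecaster mistook C9 for the nucleophilic end, which in a nitrone is the oxygen, and reasoned that C9 would do the main nucleophilic work at C5. C9-C5 should therefore be the further developed bond at the transition state, and O7-C6 should stay noticeably longer. The forecaster concluded that both new bonds would still be long at the transition state, and it inferred an early saddle point.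

In the calculation, the path runs in one stage, and its saddle point has a single imaginary frequency of 416i cm-1. The transition state on this path is exo, with the formyl group s-cis to the C5-C6 double bond, and its reacting atoms form a ring of five atoms. At the carbon end of the ring, the optimised structure has C9-C5 measuring 2.01 Å at the transition state. The forecast of 2.20 Å for C9-C5 is 0.19 Å longer than the calculated value. The path carries this bond on to C9-C5 measuring 1.55 Å at the product end of the path. At the oxygen end, the computed saddle point shows O7-C6 measuring 2.28 Å at the transition state. The forecast of 2.50 Å for O7-C6 is 0.22 Å longer than the calculated value. The same path ends with O7-C6 measuring 1.44 Å at the product end of the path.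

For the question of how far the bonds have come, bond orders are Wiberg bond orders in the IAO basis and charges are IAO charges, at B3LYP-D3(BJ)/def2-SVP. The saddle point carries a C9-C5 bond order of 0.48 at the transition state and an O7-C6 bond order of 0.28. Within the partners it shows a C9-N3 bond order of 1.31, a C5-C6 bond order of 1.40 and an N3-O7 bond order of 1.29. The two forming bonds have made 38% of their change in bond order on average. The blind forecast that the transition state would be early holds: the saddle point is early.

Turning to the frontier orbitals, the gap from the HOMO of partner B to the LUMO of partner A at B3LYP-D3(BJ)/def2-SVP, 7.0 eV, is larger than the gap from the HOMO of partner A to the LUMO of partner B at B3LYP-D3(BJ)/def2-SVP, 3.3 eV. On the distribution of charge, partner A has given up 0.14 e of charge at the transition state, and partner B has taken up 0.14 e of charge at the transition state. The oxygen of partner A carries -0.50 e on O7 at the reactant end of the path, beside -0.40 e on O7 at the transition state. The carbon C9 shows -0.24 e on C9 at the reactant end of the path, beside -0.18 e on C9 at the transition state.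

The energies remain. The setting, unless another is named: electronic energy, ωB97M-V/def2-TZVP//B3LYP-D3(BJ)/def2-SVP, the gas phase, with a barrier measured from the separated molecules. On the cost of reshaping the molecules, the electronic distortion energy of partner A at B3LYP-D3(BJ)/def2-SVP in the gas phase, 12.3 kcal/mol, and that of partner B, 11.7 kcal/mol, are about the same. Set against this stands an electronic interaction energy of -27.9 kcal/mol between the two distorted partners at the transition state at B3LYP-D3(BJ)/def2-SVP in the gas phase. The step as a whole comes with a -38.3 kcal/mol reaction energy between the separate, relaxed molecules of the two sides, in electronic energy at ωB97M-V/def2-TZVP//B3LYP-D3(BJ)/def2-SVP in the gas phase. The climb to the saddle point comes out as a 3.9 kcal/mol barrier above the separated molecules, in electronic energy at ωB97M-V/def2-TZVP//B3LYP-D3(BJ)/def2-SVP in the gas phase. The blind forecast of 13.5 kcal/mol for the barrier in electronic energy above the separated molecules at ωB97M-V/def2-TZVP//B3LYP-D3(BJ)/def2-SVP in the gas phase lies 9.6 kcal/mol over the calculated value.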